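Notes to self on the cyclopropene cycloaddition, forecast and then calculation.

On seeing the structures, the forecaster thought of a dipolar cycloaddition running through a single saddle point. As drawn, partner A is `[O-:8][N+:4]#[C:7]C1CC1`, which bears N4, C7 and O8, and partner B is `[CH:3]1=[CH:5]C1`, which bears C3 and C5. The whole change is `C1CC1[C:7]#[N+:4][O-:8].C1[CH:5]=[CH:3]1>>C1CC1[C:7]1=[N:4][O:8][C@H:3]2C[C@@H:5]12`. Two new bonds are needed. C7-C5 forms, and O8-C3 forms, which closes a five-membered ring in the product `C1CC1C1=NO[C@H]2C[C@@H]12`, fused to the three-membered ring that partner B brings along. Nothing is cut apart along the way.

The forecaster reasoned that the double bond inside the small ring would be unusually eager to react. It reasoned that the two alkene carbons should find relief as they pyramidalize, and that some of this relief should be felt already on the way up. The forecaster concluded that the electronic climb would be small, and that the saddle point should come early with both forming bonds still long. The forecaster mistakenly thought that the dipole carbon has the greater weight in the occupied orbital of the dipole (in a nitrile oxide the HOMO is largest on the oxygen), so it expected the carbon-carbon contact to be the shorter of the two. For the free energy, the forecaster argued that bringing two molecules into one should cost entropy, so that the free-energy barrier should stand well above the electronic one.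

Now the calculation, geometry before energy. As for the course of the reaction, the path runs in one stage. The optimised saddle point has the reacting atoms in a ring of five atoms and shows a single imaginary frequency of 418i cm-1. The carbon-carbon contact there comes out as a C7-C5 distance of 2.27 Å at the transition state. The forecast of 2.30 Å for C7-C5 came out 0.03 Å too long, which counts as a hit. For reference, the finished bond has a C7-C5 distance of 1.49 Å at the product end of the path. On the oxygen side the structure has an O8-C3 distance of 2.41 Å at the transition state. About that contact, the forecast of 2.45 Å for O8-C3 came out 0.04 Å too long, which counts as a hit. The end value here is an O8-C3 distance of 1.41 Å at the product end of the path.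

Next question: how far have the bonds come at that point? A convention to fix beforehand: bond orders are Wiberg bond orders in the IAO basis and charges are IAO charges, at B3LYP-D3(BJ)/def2-SVP. For the two forming bonds I find a C7-C5 bond order of 0.23 at the transition state and an O8-C3 bond order of 0.18. Expressed as progress, on average the two forming bonds stand at 20% of their change in bond order. The bonds that give up order stand at a C7-N4 bond order of 2.13, a C5-C3 bond order of 1.70 and an O8-N4 bond order of 1.42. On the position of the saddle point, the blind forecast that the transition state would be early holds: the saddle point is early.

Then the energies. Convention for these notes: barriers are counted from the separated molecules; unless something else is named they are given in free energy (harmonic, 1 atm), in the gas phase, at ωB97M-V/def2-TZVP//B3LYP-D3(BJ)/def2-SVP. What does each partner pay, and what do the two get back? Reshaping partner A takes 13.0 kcal/mol of electronic energy to distort partner A into its transition-state shape at B3LYP-D3(BJ)/def2-SVP in the gas phase. Partner B needs 3.6 kcal/mol of electronic energy to distort partner B into its transition-state shape at B3LYP-D3(BJ)/def2-SVP in the gas phase. What comes back is an electronic interaction energy of -11.0 kcal/mol between the two distorted partners at the transition state at B3LYP-D3(BJ)/def2-SVP in the gas phase. The bookkeeping closes: the 13.0 kcal/mol of electronic energy to distort partner A, the 3.6 kcal/mol of electronic energy to distort partner B and the electronic interaction energy of -11.0 kcal/mol between them add up to the barrier of 5.6 kcal/mol in electronic energy above the separated molecules at B3LYP-D3(BJ)/def2-SVP in the gas phase. The overall change to the fused product is a reaction energy of -57.1 kcal/mol in free energy (harmonic, 1 atm) between the separate, relaxed molecules of the two sides at ωB97M-V/def2-TZVP//B3LYP-D3(BJ)/def2-SVP in the gas phase. The number I actually want to remember is a barrier of 21.4 kcal/mol in free energy (harmonic, 1 atm) above the separated molecules at ωB97M-V/def2-TZVP//B3LYP-D3(BJ)/def2-SVP in the gas phase. The blind forecast of 17.0 kcal/mol for the barrier in free energy (harmonic, 1 atm) above the separated molecules at ωB97M-V/def2-TZVP//B3LYP-D3(BJ)/def2-SVP in the gas phase came out 4.4 kcal/mol too low.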